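In `C[C:6]([CH3:8])=[CH:10][N-:5][N+:9]#[C:1]c1ccc(C#N)cc1>>C[C:6](=[CH2:8])/[CH:10]=[N:5]\[N:9]=[CH:1]\c1ccc(C#N)cc1`, the bonds that have to be made and broken are H8-C1, which forms, and H8-C8, which breaks. The step drawn here, read from left to right, is a [1,6] shift of hydrogen from a methyl group, cis to the dipole on the far carbon of the vinyl group, to the nitrile carbon of an N-vinyl nitrile imine, giving an azine. This shift is one of two rival steps of this nitrile imine, and this calculation does not show it to beat the other, ring closure to a 4H-pyrazole.

The reactant is best read outward from the moving atom. H8 sits on C8, one of the two methyl carbons on C6. C6 carries a double bond to C10, and C10 is joined to N5, which bears the formal negative charge. N5 is joined to N9, which bears the formal positive charge, and N9 is joined by a triple bond to C1. C1 carries an aryl ring with a cyano group at its para position, and the drawing leaves this ring unchanged. H8 therefore has to pass between the two ends of a chain of six atoms.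

The chain is redrawn in the same step. C8-C6 rises to a double bond, C10-N5 rises to a double bond, and C6-C10 drops to a single bond. N9-C1 is drawn triple on the left and double on the right. The formal charges on N5 and N9 are absent from the product.

How long are the two bonds to H8 at the saddle point? The hydrogen starts with an H8-C8 distance of 1.11 Å at the reactant end of the path and ends with an H8-C1 distance of 1.10 Å at the product end of the path. Between these two ends, H8-C1 at the transition state, 1.38 Å, is longer than H8-C8, 1.34 Å.

How far has each bond come by then? Here the bond orders are of Wiberg's kind, in the IAO basis and the charges are IAO charges, at B3LYP-D3(BJ)/def2-SVP. The saddle point has an H8-C1 bond order of 0.42 at the transition state and an H8-C8 bond order of 0.50. H8-C1 has made 46% of its change in bond order, and H8-C8 has made 47% of its change in bond order. H8-C8 and H8-C1 are about equally far along at the transition state.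

What has happened along the chain at this point? Around C6, the structure has a C8-C6 bond order of 1.27 at the transition state beside a C6-C10 bond order of 1.49. Next along the chain, it has a C10-N5 bond order of 1.31 beside an N9-C1 bond order of 1.88.

What charge does the moving hydrogen carry on its way? H8 has 0.13 e on H8 at the reactant end of the path and 0.12 e on H8 at the transition state.

Where does the saddle point lie between the two ends of the path? The saddle point is central, and along the path the bonds change in one stage.

How high is the climb to this structure, and where does the step end? Unless something else is named, barriers are counted from the reactant at its lowest located minimum and given in electronic energy, in the gas phase, at PBE0-D3(BJ)/def2-TZVP//B3LYP-D3(BJ)/def2-SVP. The calculation gives a barrier that comes to 25.7 kcal/mol in electronic energy above the reactant at its lowest located minimum at PBE0-D3(BJ)/def2-TZVP//B3LYP-D3(BJ)/def2-SVP in the gas phase. The step ends with a reaction energy of -19.4 kcal/mol in electronic energy between the reactant and the product, each at its lowest located minimum at PBE0-D3(BJ)/def2-TZVP//B3LYP-D3(BJ)/def2-SVP in the gas phase. With the geometries unchanged, a better level, ωB97M-V/def2-TZVP, gives this step a reaction energy of -27.0 kcal/mol.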